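Which ring of atoms holds the bonds that change in `C/[CH:4]=[CH:9]\O.C=[C:6](C)[N:3](C)N>>C=[C:6](C)[CH:4](C)[CH:9](O)[N:3](C)N`? At the saddle point the reacting atoms C4, C9, N3 and C6 form a ring of four atoms. C4 and C9 belong to one molecule, N3 and C6 to the other. A class here gathers steps in which the same bonds change; in this step a carbon-carbon bond forms, a carbon-nitrogen bond forms, a carbon-nitrogen bond breaks and a carbon-carbon double bond becomes a single bond; its fellow members are steps that start from two molecules, from a public data set, recomputed here. In the steps of one class the same bonds change and the same ones share an atom; the members have at most 10 non-hydrogen atoms.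

What are the two molecules? The first, `C/[CH:4]=[CH:9]\O`, is an enol. C4 and C9 share its carbon-carbon double bond. C4 bears a methyl group and a hydrogen, C9 bears a hydroxyl group and a hydrogen, and the methyl and hydroxyl groups are drawn cis across the double bond. The second, `C=[C:6](C)[N:3](C)N`, is a hydrazine with an alkenyl group on one nitrogen. N3 bears a methyl group and an amino group, and its third bond is to C6. C6 bears a methyl group and is doubly bonded to a methylene end.

Which bonds change between these labelled atoms? N3-C6 breaks. C6-C4 forms, and N3-C9 forms. C9-C4 drops to a single bond. Each carbon of the enol double bond thus gains one new partner from the hydrazine: C4 gains C6, and C9 gains N3.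

What is new in the product, `C=[C:6](C)[CH:4](C)[CH:9](O)[N:3](C)N`? The two molecules are now one. C4 has four single bonds, to C6, C9, its methyl group and its hydrogen. C9 bears N3 and the hydroxyl group on the same carbon. N3 bears C9 where it bore C6, and C6 bears C4 where it bore N3.

In this class two molecules meet at the saddle point; its barriers here are measured from the separated molecules, at B3LYP-D3(BJ)/def2-SVP, on that level's own geometries and harmonic frequencies, each gas ideal at 1 atm, 298.15 K. Zero-point energy, thermal enthalpy and entropy all change on the way up; the first two changes, and minus the temperature times the third, make the electronic barrier a free energy of activation. This step's barrier goes from 56.0 kcal/mol in electronic energy to 70.5 kcal/mol in free energy: by +14.5 kcal/mol. Taken alone the entropy term amounts to +14.9 kcal/mol; joining two freely moving molecules into one unit at the saddle point trades translation and rotation for vibration. Four in five of 210 counted steps of the class show a correction from +12.6 kcal/mol to +15.5 kcal/mol, median +14.1 kcal/mol; this step's correction lies inside that range. An estimate for a further step of the class: its electronic barrier and 14.1 kcal/mol on top, give or take 1.5 kcal/mol; at least four counted steps in five bear that out. Here: 56.0 kcal/mol plus 14.1 kcal/mol makes 70.1 kcal/mol, against 70.5 kcal/mol computed: 0.4 kcal/mol apart, inside the margin.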